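The step as drawn is `C[Si](C)(C)O[C:4](=[CH2:2])[CH2:3][O:8][S@:6](C)=O>>C[Si](C)(C)O[C:4]([CH2:2][S@@:6](C)(=O)=[O:8])=[CH2:3]`. On the left, C4 carries the trimethylsilyloxy group and is bonded to two methylene ends: C2 through the double bond and C3 through a single bond. C3 holds O8, and O8 links it to S6, which carries a methyl group and one doubly bonded oxygen. On the right, the trimethylsilyloxy group is still on C4, while S6 is bonded to C2 and carries its methyl group and two doubly bonded oxygens.

As drawn, from left to right, this step is a [2,3] rearrangement of an allyl sulfinate to an allyl sulfone.

Which bonds must change? C2-S6 forms and C3-O8 breaks. C4-C3 rises to a double bond, C2-C4 drops to a single bond, and O8-S6 rises to a double bond.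

Where do the structures of this path come from? The saddle point and the minima on both sides were optimised at B3LYP-D3(BJ)/def2-SVP, in the gas phase. At that saddle point the reacting atoms C2, C4, C3, O8 and S6 form a ring of five atoms. Every other level in this account is a single point on those geometries.

How high is the saddle point, what is the energy change of the step, and how far do these values differ from level to level? Barriers are counted from the reactant at its lowest located minimum; unless something else is named they are given in electronic energy, in the gas phase, at B3LYP-D3(BJ)/def2-SVP. The climb to the saddle point comes out as a 38.4 kcal/mol barrier at B3LYP-D3(BJ)/def2-SVP in the gas phase, in electronic energy, above the reactant at its lowest located minimum. For the step as a whole, the calculation finds a reaction energy of 4.7 kcal/mol at B3LYP-D3(BJ)/def2-SVP in the gas phase, in electronic energy, between the reactant and the product, each at its lowest located minimum.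

What does B3LYP/def2-SVP give on these geometries? Its climb is a 40.5 kcal/mol barrier at B3LYP/def2-SVP//B3LYP-D3(BJ)/def2-SVP in the gas phase, in electronic energy, above the reactant at its lowest located minimum. The whole step comes to a reaction energy of 7.0 kcal/mol at B3LYP/def2-SVP//B3LYP-D3(BJ)/def2-SVP in the gas phase, in electronic energy, between the reactant and the product, each at its lowest located minimum. Going from B3LYP-D3(BJ)/def2-SVP to B3LYP/def2-SVP//B3LYP-D3(BJ)/def2-SVP, in electronic energy in the gas phase, raises the barrier, counted from the reactant at its lowest located minimum, by 2.1 kcal/mol.

And B3LYP/6-31G(d)? Here the saddle point stands at a 38.3 kcal/mol barrier at B3LYP/6-31G(d)//B3LYP-D3(BJ)/def2-SVP in the gas phase, in electronic energy, above the reactant at its lowest located minimum. Beside it belongs a reaction energy of 1.8 kcal/mol at B3LYP/6-31G(d)//B3LYP-D3(BJ)/def2-SVP in the gas phase, in electronic energy, between the reactant and the product, each at its lowest located minimum. Going from B3LYP-D3(BJ)/def2-SVP to B3LYP/6-31G(d)//B3LYP-D3(BJ)/def2-SVP, in electronic energy in the gas phase, moves the barrier, counted from the reactant at its lowest located minimum, by 0.1 kcal/mol, which counts as about the same.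

What comes out at PBE0-D3(BJ)/def2-TZVP? This single point yields a 34.7 kcal/mol barrier at PBE0-D3(BJ)/def2-TZVP//B3LYP-D3(BJ)/def2-SVP in the gas phase, in electronic energy, above the reactant at its lowest located minimum. For the whole step it yields a reaction energy of -14.0 kcal/mol at PBE0-D3(BJ)/def2-TZVP//B3LYP-D3(BJ)/def2-SVP in the gas phase, in electronic energy, between the reactant and the product, each at its lowest located minimum. Going from B3LYP-D3(BJ)/def2-SVP to PBE0-D3(BJ)/def2-TZVP//B3LYP-D3(BJ)/def2-SVP, in electronic energy in the gas phase, lowers the barrier, counted from the reactant at its lowest located minimum, by 3.7 kcal/mol.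

Then M06-2X/def2-TZVP: what does it give? The climb here is a 42.8 kcal/mol barrier at M06-2X/def2-TZVP//B3LYP-D3(BJ)/def2-SVP in the gas phase, in electronic energy, above the reactant at its lowest located minimum. The step as a whole has a reaction energy of -9.1 kcal/mol at M06-2X/def2-TZVP//B3LYP-D3(BJ)/def2-SVP in the gas phase, in electronic energy, between the reactant and the product, each at its lowest located minimum. Going from B3LYP-D3(BJ)/def2-SVP to M06-2X/def2-TZVP//B3LYP-D3(BJ)/def2-SVP, in electronic energy in the gas phase, raises the barrier, counted from the reactant at its lowest located minimum, by 4.4 kcal/mol.

That leaves ωB97X-D/def2-SVP. Its single point on the same structures brings a 45.5 kcal/mol barrier at ωB97X-D/def2-SVP//B3LYP-D3(BJ)/def2-SVP in the gas phase, in electronic energy, above the reactant at its lowest located minimum. Alongside stands a reaction energy of 1.6 kcal/mol at ωB97X-D/def2-SVP//B3LYP-D3(BJ)/def2-SVP in the gas phase, in electronic energy, between the reactant and the product, each at its lowest located minimum. Going from B3LYP-D3(BJ)/def2-SVP to ωB97X-D/def2-SVP//B3LYP-D3(BJ)/def2-SVP, in electronic energy in the gas phase, raises the barrier, counted from the reactant at its lowest located minimum, by 7.1 kcal/mol.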